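Let us begin with what the forecaster had on its board and what it lacked. It could see the structures, the bonds that change, the level and the medium; it saw no number from the calculation. We write the step out in the same way, left to right: `[CH2:2]=[NH+:3][CH2-:4].O=[N+]([O-])c1cccc([C:6]#[CH:8])c1>>O=[N+]([O-])c1cccc([C:6]2=[CH:8][CH2:2][NH:3][CH2:4]2)c1`. As drawn, from left to right, this step is a 1,3-dipolar cycloaddition of an azomethine ylide to an alkyne. Here partner A is `[CH2:2]=[NH+:3][CH2-:4]`, which bears C2, N3 and C4, and partner B is `[CH:8]#[C:6]c1cccc([N+](=O)[O-])c1`, which bears C6 and C8.

Let us read the drawing slowly before we ask anything of it. In partner A, N3 stands between the two carbons C2 and C4 and carries a positive formal charge, while C4 carries the negative one. In partner B, C6 and C8 are the two carbons of the triple bond. C8 is the terminal carbon with its hydrogen, and C6 is attached to the benzene ring, which has the nitro group meta to that attachment. Two bonds form, C2-C8 and C4-C6, so a ring of five atoms closes through C2, N3, C4, C6 and C8. C2-N3 drops to a single bond, and the triple bond between C6 and C8 ends up as the double bond of the ring. The product, `O=[N+]([O-])c1cccc([C:6]2=[CH:8][CH2:2][NH:3][CH2:4]2)c1`, has no formal charge left on N3 or C4.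

Now the forecaster's reasoning. The forecaster pictured the ylide as a dipole rich in electrons and high in energy, and it reasoned that the ylide would donate into the empty orbital of the alkyne. It judged that the nitro group would help moderately, since that group would sit out of conjugation with the alkyne. The forecaster expected a fast addition, and it reasoned that the step should run strongly downhill. It argued that the ylide is symmetric and that any difference between the new bonds should come from the alkyne. The forecaster reasoned that attack at the terminal C8 would be easier, and that electron density pushed onto C6 would spread into the nitrophenyl ring. It expected C2-C8 to be shorter at the transition state than C4-C6. The forecaster concluded that so fast and downhill a step should have an early transition state with both new bonds still long.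

Now we turn to the calculation. We start at the saddle point it locates, which has a single imaginary frequency of 235i cm-1. Along the path the bonds change in one stage.

How high is that saddle point? We need our convention on the board first: barriers are counted from the complex of the two partners; unless something else is named they are given in electronic energy, in the gas phase, at ωB97M-V/def2-TZVP//B3LYP-D3(BJ)/def2-SVP. The calculation puts the climb at a 2.9 kcal/mol barrier in electronic energy above the complex of the two partners at ωB97M-V/def2-TZVP//B3LYP-D3(BJ)/def2-SVP in the gas phase. The blind forecast of 9.0 kcal/mol for the barrier in electronic energy above the complex of the two partners at ωB97M-V/def2-TZVP//B3LYP-D3(BJ)/def2-SVP in the gas phase came out 6.1 kcal/mol too high.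

On the far side of the saddle point we come to a reaction energy in electronic energy between the minima at the two ends of the path at ωB97M-V/def2-TZVP//B3LYP-D3(BJ)/def2-SVP in the gas phase that comes to -84.9 kcal/mol.

What do the two partners pay to reach the transition state? The electronic distortion energy of partner A at B3LYP-D3(BJ)/def2-SVP in the gas phase, 3.3 kcal/mol, and that of partner B, 4.2 kcal/mol, are about the same. Against that cost stands an electronic interaction energy of -11.1 kcal/mol between the two distorted partners at the transition state at B3LYP-D3(BJ)/def2-SVP in the gas phase.

Next we look at the geometry of the reacting carbons. The optimised structure has C2-C8 at 2.45 Å at the transition state. The forecast of 2.25 Å for C2-C8 came out 0.20 Å too short. Across the ring we find C4-C6 at 2.67 Å. The forecast of 2.45 Å for C4-C6 came out 0.22 Å too short. For scale, the product ring has C2-C8 at 1.50 Å at the product end of the path and C4-C6 at 1.51 Å. As the system crosses the saddle point, C2-C8 makes up 72% of the stretching of the two forming bonds in the imaginary mode, while C4-C6 makes up 28% of the stretching of the two forming bonds in the imaginary mode.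

Lengths are one ruler, and we want a second one. We fix its meaning: by bond order is meant the Wiberg bond order in the IAO basis, by charge the IAO charge, at B3LYP-D3(BJ)/def2-SVP. For the bonds being made, the calculation has C2-C8 with a bond order of 0.22 at the transition state and C4-C6 with a bond order of 0.13. Among the bonds already present in the partners, we read C8-C6 with a bond order of 2.62, C2-N3 with a bond order of 1.34 and N3-C4 with a bond order of 1.40.

How far have the two bonds come? Measured over the whole path, C2-C8 has made 18% of its change in bond order, and C4-C6 has made 11% of its change in bond order. The two forming bonds have made 14% of their change in bond order on average. As for the position of the saddle point on the path, the blind forecast that the transition state would be early holds: the saddle point is early.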